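Picture what the forecaster had in hand: the drawn structures, the list of bonds that change, and the method to be used. What was missing? Every number. You are in the same seat for a moment, so look at the reactant `CCC(=O)NC`, with its reacting atoms labelled as `C[CH2:9][C:3](=O)[NH:8][CH3:4]`.

What can you read off the drawing? C9 carries H9 and is joined to C3. C3 is joined to N8, and N8 carries the methyl carbon C4, which holds H4. In the step, C9-H9 breaks and C4-H4 breaks, while H9-H4 forms, and the hydrogen molecule `[H][H]` leaves. The six atoms H9, C9, C3, N8, C4 and H4 make up the ring of the transition state. What stays is `[CH2+:4][NH:8][C:3]([O-])=[CH:9]C`, drawn with a negative oxygen and a positive C4.

How did the forecaster get from there to a barrier? The forecaster reasoned that a product with separated charges and no surrounding medium should be costly. It reasoned that forming the hydrogen molecule would repay less than the loss of two strong bonds to hydrogen. The forecaster held that such eliminations from plain hydrocarbons already carry very high barriers, and it expected the charge separation to push this one higher still.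

And where on the path would the saddle point lie? The forecaster expected a late one, because it judged the step to be strongly endothermic. It therefore expected C4-H4 to be well stretched there. The new H9-H4 contact should, in the forecaster's view, stand only slightly above its final length.

Now to the calculation, geometry first. At the start it gives C4-H4 measuring 1.10 Å at the reactant end of the path and C9-H9 measuring 1.10 Å. The saddle point shows lengths of 0.90 Å for H9-H4 and 1.84 Å for C4-H4 and 1.78 Å for C9-H9 at the transition state, and the hydrogen molecule ends with H9-H4 measuring 0.76 Å at the product end of the path. The calculation finds a single imaginary frequency of 666i cm-1 there. Which stretch carries that motion? Of the stretching of the three forming and breaking bonds in the imaginary mode, C4-H4 makes up 57%, and of the stretching of the three forming and breaking bonds in the imaginary mode, C9-H9 makes up 34%.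

How far have the bonds come? A word on definitions: the bond orders are of Wiberg's kind, in the IAO basis and the charges are IAO charges. By that count, the three forming and breaking bonds have made 72% of their change in bond order on average at the transition state. For the two bonds to hydrogen that are given up, at the transition state, C9-H9 and C4-H4 are about equally far along. As for the course of events, along the path the bonds change in one stage.

What of the skeleton between C9 and C4? The calculation gives a bond order of 1.44 for N8-C4 at the transition state and a bond order of 1.25 for C9-C3.

Now you need an energy, and with it a convention: barriers are counted from the minimum at the reactant end of the path; unless something else is named they are given in electronic energy, in the gas phase, at B3LYP-D3(BJ)/def2-SVP. The calculation gives a 90.5 kcal/mol barrier in electronic energy above the minimum at the reactant end of the path at B3LYP-D3(BJ)/def2-SVP in the gas phase. Across the whole step it gives a reaction energy of 72.7 kcal/mol in electronic energy between the minima at the two ends of the path at B3LYP-D3(BJ)/def2-SVP in the gas phase.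

That leaves the guesses, one at a time. On the height of the climb, the blind forecast of 85.0 kcal/mol for the barrier in electronic energy above the minimum at the reactant end of the path at B3LYP-D3(BJ)/def2-SVP in the gas phase came out 5.5 kcal/mol too low. On the place of the saddle point, the blind forecast that the transition state would be late holds: this is a late transition state. On the new bond between the two hydrogens, the blind forecast of 0.95 Å for H9-H4 at the transition state came out 0.05 Å too long, which counts as a hit. On the bond at the methyl carbon, the forecast of 1.55 Å for C4-H4 came out 0.29 Å too short. B3LYP-D3(BJ)/def2-SVP puts this step's barrier too low: on the same geometries ωB97M-V/def2-TZVP gives 97.7 kcal/mol. ωB97M-V/def2-TZVP also gives this step a reaction energy of +77.0 kcal/mol, though there it is not clearly the better level.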